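A: Start from the drawing: `C[C@@H:7]1[C:1](=O)[CH:9]=[C:6]1C=O>>C/[CH:7]=[C:6](\C=O)[CH:9]=[C:1]=O`. The reactant is a four-membered ring. A methyl group and a hydrogen sit on C7, the carbonyl oxygen sits on C1, and a formyl group sits on C6, while C9 carries a hydrogen.

B: Which bonds change as drawn?

A: C1-C7 breaks. C1-C9 rises to a double bond, C6-C7 rises to a double bond, and C9-C6 drops to a single bond.

B: What do we call that?

A: The step drawn here, read from left to right, is an electrocyclic ring opening of a cyclobutenone to a vinylketene.

B: Do these bond changes run through one stage or through several?

A: Along the path the bonds change in one stage.

B: How long is the breaking bond at the saddle point?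

A: The optimised structures have a C1-C7 distance of 1.57 Å at the reactant end of the path and a C1-C7 distance of 2.08 Å at the transition state.

B: And how far has that bond gone in terms of bond order?

A: Charges are IAO charges and bond orders are Wiberg bond orders in the IAO basis, at B3LYP-D3(BJ)/def2-SVP. The breaking bond shows a bond order of 0.44 for C1-C7 at the transition state, and C1-C7 has covered 55% of the way to its product bond order.

B: What about the bonds that turn double or single alongside it?

A: At that same point the calculation has a bond order of 1.32 for C1-C9, a bond order of 1.28 for C6-C7 and a bond order of 1.39 for C9-C6.

B: Does charge pile up on either end of C1-C7?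

A: One end carries a charge of 0.38 e on C1 at the reactant end of the path and a charge of 0.38 e on C1 at the transition state. The other end carries a charge of -0.15 e on C7 at the reactant end of the path and a charge of -0.17 e on C7 at the transition state.

B: Where does the saddle point lie between the two ends of the path?

A: The saddle point is central.

B: How high is it, then?

A: Here the level is ωB97M-V/def2-TZVP//B3LYP-D3(BJ)/def2-SVP in the gas phase, energies are told in enthalpy and a barrier is measured from the minimum at the reactant end of the path, save where something else is named. The ring opening has a barrier that comes to 26.4 kcal/mol above the minimum at the reactant end of the path, in enthalpy at ωB97M-V/def2-TZVP//B3LYP-D3(BJ)/def2-SVP in the gas phase.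

B: And where does the step end?

A: The step ends with a reaction energy of -2.1 kcal/mol between the minima at the two ends of the path, in enthalpy at ωB97M-V/def2-TZVP//B3LYP-D3(BJ)/def2-SVP in the gas phase.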